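Which groups sit on the reacting atoms? In `CC/[C:7](C)=[S+:6]/[O-:2].c1coc([C:1]#[CH:9])n1>>CC[C@:7]1(C)[S:6][O:2][CH:9]=[C:1]1c1ncco1`, C7 carries a methyl group and an ethyl group and is doubly bonded to S6. S6 bears a formal positive charge, and O2, singly bonded to S6, bears a formal negative one. In the other molecule C1 carries an oxazole ring, joined through the ring carbon that stands between the ring oxygen and the ring nitrogen. C9, at the other end of the triple bond, carries one hydrogen.

Which atoms meet? The chain C7, S6, O2 has two ends, C7 and O2, and the triple bond has two ends, C1 and C9. As drawn, C7 meets C1, the carbon with the oxazole ring, and O2 meets C9, the carbon with the hydrogen. The ring oxygen and the ring nitrogen of the oxazole are not among the reacting atoms.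

What happens to the bonds? Two bonds form, C7-C1 and O2-C9, in the same step. C7-S6 drops to a single bond, and C1-C9, a triple bond in the reactant, is a double bond in the product. The formal charges on S6 and O2 are gone on the product side.

What does the product look like? Its new ring has five atoms, running C7, S6, O2, C9, C1 and back to C7. C7 now carries four different groups, the methyl group, the ethyl group, S6 and C1, and the product is drawn with a defined configuration at that carbon. C9 keeps its hydrogen and C1 keeps its oxazole ring, which is drawn unchanged on both sides of the arrow.

And the saddle point between the two sides? At the transition state the reacting atoms C7, S6, O2, C9 and C1 form a ring of five atoms.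

No structure was relaxed in a solvent: each number there rests on single points at the gas-phase geometries and is set against the gas phase; energies are electronic, at B3LYP-D3(BJ)/def2-SVP, the barrier counted from the complex of the two partners; 0.5 kcal/mol or less counts as about the same.

The calculation finds a barrier of 19.4 kcal/mol in the gas phase for this ring closure.

In the conductor-like model acetonitrile raises the barrier by 1.1 kcal/mol and toluene raises it by 0.6 kcal/mol.

In SMD acetonitrile raises the barrier by 0.6 kcal/mol and toluene raises it by 0.4 kcal/mol: the second counts as about the same as in the gas phase.

For each solvent the two continuum models, the conductor-like one and SMD, give barriers within 0.5 kcal/mol of each other.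

The charges are IAO charges.

The labelled atoms are C7, S6 and O2 of the chain with the formal charges and C1 and C9 of the triple bond; at them C7-C1 and O2-C9 form, C7-S6 drops to a single bond and C1-C9 drops to a double bond.

At the transition state the labelled atoms bear 0.40 e less charge, signs aside, than at the reactant end of the path.

In every 100 steps computed alike whose labelled atoms bear over 0.10 e less charge, signs aside, at the transition state, acetonitrile in the conductor-like model lowers the barrier in 31, raises it in 33 and leaves it about the same in 36: this step belongs to the 33 with the higher barrier; in SMD acetonitrile raises this step's barrier. The def2-SVP basis is too small for the bonds of oxidised sulfur. This step's gas-phase barrier is better taken from ωB97M-V/def2-TZVP, which on the same geometries gives 26.7 kcal/mol.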